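In `C[C:5]#[C:4]C.c1cc(O[BH:9]Oc2ccoc2)co1>>C/[C:5](=[CH:4]\C)[B:9](Oc1ccoc1)Oc1ccoc1`, a methyl group sits on each of the reacting carbons C5 and C4, and the reacting boron atom B9 bears H9 and two oxygen atoms. As drawn, from left to right, this step is a hydroboration of an alkyne by a free monomeric borane, boron and hydrogen adding to one side over four centres. The left side holds two separate molecules, the right side one, and neither side carries a formal charge as drawn. The alkyne is a chain of four carbon atoms with its triple bond, C5-C4, in the middle. Exchanging C5 and C4 gives the same molecule, so the two alkyne carbons are alike as drawn. The borane has three substituents on B9: H9 and two identical aryloxy groups. Each oxygen atom on B9 leads on to a furan ring, a five-membered ring of four carbons and one oxygen, and is attached at a ring carbon that has no bond to the ring oxygen. C5-B9 forms, and C5 now bears B9 beside its methyl group. C4-H9 forms, and C4 now bears the former H9 beside its methyl group. B9-H9 breaks in the same step. C5-C4, drawn triple in the alkyne, is drawn double in the product, with the two methyl groups on one side of it. One level throughout, B3LYP-D3(BJ)/def2-SVP, gas phase, geometries and harmonic frequencies included; in this class two molecules meet at the saddle point; each barrier is taken from the separated molecules. The energy that vibrations keep at absolute zero, the zero-point energy, differs between starting point and saddle point: that difference is added to the electronic barrier. This step has an electronic barrier of 19.3 kcal/mol; with zero-point energy it stands at 20.0 kcal/mol: a correction of +0.7 kcal/mol. Four in five of 76 counted steps of the class show a correction from +0.1 kcal/mol to +2.2 kcal/mol, median +1.8 kcal/mol; this step's correction lies inside that range. For a further step of the class: its electronic barrier plus 1.8 kcal/mol, margin 1.7 kcal/mol: enough in at least four of five counted steps. Checked on this step itself: 21.1 kcal/mol from the rule, 20.0 kcal/mol from the calculation, a distance of 1.1 kcal/mol, inside the margin.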